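Take nothing on trust: start with what the drawing can prove. At the reactant end of the path stand two separate molecules, and the whole change as drawn is `C1CC1[N+:3](=[CH2:7])[O-:1].Fc1c(F)c(F)c([C:4]#[CH:8])c(F)c1F>>Fc1c(F)c(F)c([C:4]2=[CH:8][CH2:7][N:3](C3CC3)[O:1]2)c(F)c1F`.

Start on the left. In the nitrone `C1CC1[N+:3](=[CH2:7])[O-:1]`, N3 carries a cyclopropyl ring, a double bond to the methylene carbon C7 and a single bond to O1. N3 bears the formal positive charge and O1 the formal negative one. In the alkyne `Fc1c(F)c(F)c([C:4]#[CH:8])c(F)c1F`, C4 is bonded to a pentafluorophenyl ring and joined by a triple bond to C8, which carries one hydrogen.

Now the right-hand side. In `Fc1c(F)c(F)c([C:4]2=[CH:8][CH2:7][N:3](C3CC3)[O:1]2)c(F)c1F`, a ring of five atoms is drawn: O1 to N3, N3 to C7, C7 to C8, C8 to C4, and C4 back to O1. The cyclopropyl ring stays on N3 and the pentafluorophenyl ring stays on C4. Two bonds form, C7-C8 and O1-C4. C7-N3 drops to a single bond. C8-C4, triple in the alkyne, is drawn double in the new ring. The formal charges on N3 and O1 are gone from the drawing.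

As drawn, from left to right, this step is a 1,3-dipolar cycloaddition of a nitrone to an alkyne.

A drawing of two ends proves nothing about the route between them, so the terms of the test come next. The level is B3LYP-D3(BJ)/def2-SVP in the gas phase, the energies are given in electronic energy and a barrier is counted from the complex of the two partners, unless something else is named. Bond orders are Wiberg bond orders in the IAO basis.

Where on the path does the transition state lie? The transition state comes at 35% of the stretch of the path in which the bonds change. And what do C7-C8 and O1-C4 look like at that spot? The point at 35% of the stretch of the path in which the bonds change has an electronic energy at B3LYP-D3(BJ)/def2-SVP in the gas phase of 15.4 kcal/mol above the complex of the two partners, with 2.04 Å for C7-C8 (bond order 0.43), 2.36 Å for O1-C4 (0.21).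

Counted as a barrier, the climb to that point comes out, in the calculation, as a 15.4 kcal/mol barrier above the complex of the two partners, in electronic energy at B3LYP-D3(BJ)/def2-SVP in the gas phase. Set beside it stands a 19.5 kcal/mol barrier above the complex of the two partners, in electronic energy at ωB97M-V/def2-TZVP//B3LYP-D3(BJ)/def2-SVP in the gas phase.

How far have the forming bonds come by then, judged by bond order? The two forming bonds have made 31% of their change in bond order at the transition state, on average: by that measure (under 40% early, over 60% late) it is early; where it lies on the way, in per cent of the stretch, is another measure. Which of the two has come further? C7-C8 is further along than O1-C4 at the transition state.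

Do they change together, or one after the other? Along the path C7-C8 changes before O1-C4. And where does each pass the middle of its change? C7-C8 is half changed at 39% of the stretch of the path in which the bonds change, and O1-C4 is half changed at 69% of that stretch. The path runs in one stage.

One more check on the same two bonds: how short are C7-C8 and O1-C4 at the far end of the stretch? The point at 98% of the stretch of the path in which the bonds change has an electronic energy at B3LYP-D3(BJ)/def2-SVP in the gas phase of 23.9 kcal/mol below the complex of the two partners, with 1.53 Å for C7-C8 (bond order 0.99), 1.49 Å for O1-C4 (0.93).

From the point at 98% of that stretch the energy has 11.4 kcal/mol yet to fall to the minimum at the product end of the path. The calculation gives a reaction energy of -35.3 kcal/mol between the minima at the two ends of the path, in electronic energy at B3LYP-D3(BJ)/def2-SVP in the gas phase.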